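Begin with the structures as drawn, `C([C@@H](c1ccc(cc1)F)C(=O)NCc1cc(C(F)(F)F)cc(C(F)(F)F)c1)C[N:2]1CC(C1)c1ccccc1.[CH3:6][Cl:7]>>O=C(NCc1cc(C(F)(F)F)cc(C(F)(F)F)c1)[C@@H](CC[N@+:2]1([CH3:6])C[C@@H](c2ccccc2)C1)c1ccc(F)cc1.[Cl-:7]`, and ask what sits on the reacting atoms. The substrate holds a four-membered ring of one nitrogen and three carbons, with a phenyl group on the carbon across from the nitrogen. That nitrogen is N2, and besides its two ring carbons it bears a two-carbon chain joined to the carbon that carries the amide group and a fluorophenyl group. C6 is a methyl carbon, and its one other neighbour is Cl7. What has to change? N2-C6 forms and C6-Cl7 breaks; in the product N2 bears four carbons and a positive charge, and Cl7 is a chloride ion.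

What happens here is an SN2 attack on an alkyl halide by a tertiary amine.

What might one anticipate from the structures alone? The forecaster reasoned that two neutral molecules would become an ion pair, and it thought that this growing separation of charge would cost energy. The forecaster judged that the ring nitrogen would be about as nucleophilic as an ordinary trialkylamine. It thought that the aryl groups of the substrate should help somewhat. The forecaster assumed that joining two separate molecules would add a free-energy cost to the electronic barrier. At the transition state, C6-Cl7 was expected to be stretched well beyond its normal length. N2-C6 was expected to be substantially formed there.

Those claims need distances, and the two drawn sides supply the reference. The reactant has a C6-Cl7 length of 1.79 Å at the reactant end of the path, and the product has N2-C6 of length 1.48 Å at the end of the path. Now the saddle point itself: the computed structure shows N2-C6 measuring 1.97 Å and C6-Cl7 at 2.28 Å in the transition structure. The guess of 1.95 Å for N2-C6 lay 0.02 Å too short. On the side of the departing chloride, the forecast of 2.42 Å for C6-Cl7 turned out 0.14 Å too long.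

How much bonding do those distances stand for? GFN2-xTB yielded both the charges and the Wiberg bond orders. The transition state carries a bond order of 0.38 for N2-C6 in the transition structure and a bond order of 0.54 for C6-Cl7. Which partner has supplied electrons at this point? In the calculation, the substrate has given up charge at the transition state, and the chloromethane has taken up charge at the saddle point.

That leaves the height of the step, the question that needs an energy. The neural network potential OrbMol v2 yielded geometries and energies. The zero is the separate molecules, with gas-phase free energy (1 atm, 298 K, low modes treated after Grimme), save where noted. The calculation assigns this step a 36.8 kcal/mol barrier. The blind forecast of 29.0 kcal/mol for the barrier proved 7.8 kcal/mol too low. The path began from a single initial conformer. The potential was built to copy ωB97M-V/def2-TZVPD.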